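Start with the bonds that have to be made and broken, and read them off the labels in `C/[N:6]=[N+:5](\C)[N-:3]C(=O)C(F)(F)F.C/[CH:7]=[CH:9]/CC#N>>C[N:6]1[N:5](C)[N:3](C(=O)C(F)(F)F)[C@@H:7](C)[C@@H:9]1CC#N`. As drawn, from left to right, this step is a 1,3-dipolar cycloaddition of an azimine to an alkene. What must you make? Two bonds form, N6-C9 and N3-C7. What gives way? N6-N5 drops to a single bond, and C9-C7 drops to a single bond; neither pair of atoms comes apart.

Now look at the left side. There you have `C/[N:6]=[N+:5](\C)[N-:3]C(=O)C(F)(F)F`, the azimine, a chain of three nitrogens. N6 carries a methyl group and is double-bonded to N5. N5, the middle atom, carries a second methyl group and the formal positive charge. N3 carries the formal negative charge and a trifluoroacetyl group, attached through its carbonyl carbon. Its partner is `C/[CH:7]=[CH:9]/CC#N`, an open-chain alkene with a trans double bond between C7 and C9. What does each alkene carbon bear? C7 has a hydrogen and a methyl group; C9 has a hydrogen and a cyanomethyl group, a methylene carbon that bears the cyano group.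

And the right side? You find one molecule, `C[C@H:7]1[C@H:9](CC#N)[N:6](C)[N:5](C)[N:3]1C(=O)C(F)(F)F`, built on a five-membered ring of three nitrogens and two carbons. N6, N5 and N3 each have three single bonds as drawn, and the formal charges of the left side are gone. C7 and C9 are stereocentres in this product.

Each reaction energy is taken between the separate, relaxed molecules of the two sides; electronic energies in the gas phase are used throughout; both levels are run on one set of geometries, from B3LYP-D3(BJ)/def2-SVP. For this step the calculation gives a reaction energy of -34.9 kcal/mol at B3LYP/def2-SVP and of -45.8 kcal/mol at B3LYP-D3(BJ)/def2-SVP; the shift is -10.9 kcal/mol. For this class (232 counted steps), the median shift is -9.4 kcal/mol and eight of ten fall between -10.9 kcal/mol and -7.8 kcal/mol; among those counted, this step lies at the lower end of that span. With a further step of this class in hand, the reaction energy at B3LYP-D3(BJ)/def2-SVP is estimated as the one at B3LYP/def2-SVP less 9.4 kcal/mol, give or take 1.6 kcal/mol, that span's farthest reach from its median; the margin is on the shift between the two levels alone, not on how accurate either level is. For this step the rule yields -34.9 kcal/mol less 9.4 kcal/mol, that is -44.3 kcal/mol, against -45.8 kcal/mol at B3LYP-D3(BJ)/def2-SVP; 1.5 kcal/mol apart, inside the margin.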